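Student: When the cyano group in this enol moves from nitrogen to carbon and an aziridine closes, what happens along the way, and how high is the climb?

Start with what the drawing shows. The reactant is `C/[C:7](C[NH:2][C:4]#N)=[CH:6]\O`. C7 carries a methyl group, a methylene arm and a double bond to C6. C6 bears the hydroxyl group and one hydrogen. The methylene arm ends at N2, which holds one hydrogen and the cyano carbon C4. The product is `C[C@:7]1([C@@H:6](O)[C:4]#N)C[NH:2]1`. There C4 sits on C6, next to the hydroxyl group, and N2 is joined to C7, so N2, C7 and the methylene carbon make a ring of three atoms. Three bonds are redrawn: C6-C4 forms, N2-C7 forms, and N2-C4 breaks. The double bond C7-C6 drops to a single bond. The reacting atoms N2, C4, C6 and C7 form a ring of four atoms at the transition state.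

What would one expect from the structures alone? The forecaster reasoned that N2 would have to let go of the cyano carbon to become able to attack C7. It thought that the cyano carbon would accept an enol carbon poorly, so the nitrogen-carbon bond should loosen ahead of the new carbon-carbon bond. Ring closure was expected to come at the end, and the forecaster pictured a path in two stages through one saddle point: migration of the cyano group, then closure. The forecaster judged that the transition state would be central, with the cyano carbon bridging N2 and C6. For the barrier, the forecaster argued that a four-centre shift would get no orbital help and that the three-membered ring would add to the cost. It thought that the new carbon-carbon bond and the consumption of the enol would keep the climb from being prohibitive.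

Now walk the path. Two conventions come beforehand: unless something else is named, an energy here is an electronic energy at B3LYP-D3(BJ)/def2-SVP in the gas phase, and a barrier is counted from the minimum at the reactant end of the path, and bond orders are Wiberg bond orders in the IAO basis.

Look at the beginning of the stretch, and ask where C4 stands between its old partner and its new one. The calculation gives a clear snapshot: 1% into the stretch of the path in which the bonds change, the electronic energy at B3LYP-D3(BJ)/def2-SVP in the gas phase stands at 28.1 kcal/mol above the minimum at the reactant end of the path; C6-C4 is 2.17 Å long (bond order 0.12), N2-C7 is 2.24 Å long (0.02), N2-C4 is 1.35 Å long (1.17).

Next, look for the top. According to the calculation, the transition state comes at 55% of the stretch of the path in which the bonds change. On where that places it, the blind forecast that the transition state would be central holds: judged by how far the bond changes have come, the transition state is central.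

What does the climb come to? The calculation gives a barrier of 71.7 kcal/mol in electronic energy above the minimum at the reactant end of the path at B3LYP-D3(BJ)/def2-SVP in the gas phase. A second level on the same geometries gives a barrier of 70.8 kcal/mol in electronic energy above the minimum at the reactant end of the path at ωB97M-V/def2-TZVP//B3LYP-D3(BJ)/def2-SVP in the gas phase. Set against these, the blind forecast of 38.0 kcal/mol for the barrier in electronic energy above the minimum at the reactant end of the path at B3LYP-D3(BJ)/def2-SVP in the gas phase came out 33.7 kcal/mol too low.

Then go to the product end and look at the same three bonds again. In the calculation, 96% into the stretch of the path in which the bonds change, the electronic energy at B3LYP-D3(BJ)/def2-SVP in the gas phase stands at 40.1 kcal/mol above the minimum at the reactant end of the path; C6-C4 is 1.50 Å long (bond order 0.99), N2-C7 is 1.48 Å long (0.93), N2-C4 is 2.01 Å long (0.18).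

Which of the bonds to C4 moves first? The calculation finds that C6-C4 reaches half of its change at 30% of the stretch of the path in which the bonds change, while N2-C4 reaches half of its change at 65% of that stretch. On the sequence, the blind forecast that N2-C4 would change before C6-C4 along the path does not hold: along the path C6-C4 changes before N2-C4. As for the ring-closing bond, along the path C6-C4 changes before N2-C7.

Finally, does the path divide into separate parts? On that point, the blind forecast that the path would run in two stages does not hold: along the path the bonds change in one stage.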